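A: Every bond stays in place across this step, and both benzene rings and both amide links stay as drawn: `O=C([NH:4][CH:6]1[CH2:5][CH2:7][CH2:3][CH2:2][CH2:1]1)c1cccc(c1)C(=O)Nc1ccc(cc1)F`.

B: The moving part is the saturated ring C6-C1-C2-C3-C7-C5, attached through C6 to the amide nitrogen N4. The motion is a cyclohexane ring leaving its chair.

A: Where do the geometries come from?

B: A neural network potential named OrbMol v2 produced energies and coordinates.

A: And how does the ring begin?

B: N4 on C6 is axial in the starting chair. The path starts from this chair, which need not be the lower one. The ring starts as a chair and ends as a twist-boat.

A: The forecaster, seeing only the drawing and the motion, took the bare ring as the baseline, where leaving a chair meant crossing a half-chair-like crest with several ring bonds forced towards eclipsing. The start then seemed mildly strained by gauche contacts with axial hydrogens, as nitrogen was small and the flat amide could turn its hydrogen towards the ring. The twist-boat appeared to offer N4 a roomy pseudo-equatorial-like site, which placed both crest and end a little lower against this start than in the bare ring. Relief at the crest seemed partial, with the surroundings of the substituent only half changed, while the end gained more and kept some residual contacts. The aromatic amide and the distant fluorophenyl arm counted as spectators that added little.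

B: Now the calculation. Gas-phase electronic energy is meant, counted from the first minimum. The ring makes a climb of 11.8 kcal/mol to the saddle point. The path began from one starting conformer.

A: How did the forecast of that climb fare?

B: The guess of 9.8 kcal/mol for the barrier was 2.0 kcal/mol too low.

A: And the end point?

B: The second minimum sits 6.1 kcal/mol above the first. For end minus start the forecast came to 4.6 kcal/mol, 1.5 kcal/mol too low.

A: What does the ring's shape do along the path?

B: At the top the ring's puckering amplitude comes to 0.58 Å; it is 0.56 Å in the chair and 0.79 Å in the twist-boat.

A: And starting from the twist-boat?

B: That end carries a barrier of 5.7 kcal/mol for the way back.

A: What stands behind these energies?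

B: The potential approximates ωB97M-V/def2-TZVPD.

A: What lies outside this path?

B: Other ways out of this chair, and the other chair, were not computed.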